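The forecaster reasoned from `CO[B:1](OC)[CH2:5][C:4](c1ccccc1F)=[O:6]>>CO[B:1](OC)[O:6][C:4](c1ccccc1F)=[CH2:5]` that the empty orbital on B1 should still reach toward the carbonyl oxygen O6. The step drawn here, read from left to right, is a 1,3-shift of boron from carbon to oxygen in an alpha-boryl ketone. In the left structure B1 is bonded to C5 and to the oxygens of two methoxy groups. C5 is a methylene carbon joined to C4. C4 carries the carbonyl oxygen O6 and a phenyl ring with a fluorine ortho to C4. In the right structure B1 is bonded to O6 and to the same two methoxy oxygens, and C5 is a methylene end doubly bonded to C4. So B1-O6 forms and B1-C5 breaks in the same step, C4-O6 drops to a single bond and C5-C4 rises to a double bond.

The forecaster pictured electron density flowing from the boron-carbon bond into the carbonyl pi system as B1-C5 stretched. O6 should then donate a lone pair to the incoming boron. The forecaster thought the fluorophenyl group on C4 should stabilise the developing product through conjugation. It reasoned that the ortho fluorine would help the carbon end let go of boron. The forecaster judged the driving force to be large, because a boron-oxygen bond should be much stronger than a boron-carbon bond. The forecaster reasoned that lone pairs on the two methoxy oxygens would partly fill the acceptor orbital on B1, which would push the barrier up. It argued that a flexible, long boron bond should make the bridging geometry cheap to reach. The forecaster concluded that these opposing effects should settle the barrier at a definite value. The forecaster pictured boron bridging C5 and O6 at the transition state with both partial bonds elongated. It judged that both bonds should stretch by comparable fractions despite the strong driving force, and it concluded that the transition state should be central.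

The calculation takes up these questions in turn. Its saddle point for the step has a single imaginary frequency of 505i cm-1, and the path has a single stage. How high is the climb to that saddle point? Turning to energies, energies are given in free energy (low modes after Grimme, 1 M) at ωB97M-V/def2-TZVP//B3LYP-D3(BJ)/def2-SVP in the gas phase, unless something else is named, and a barrier is counted from the minimum at the reactant end of the path. The climb comes out as a 23.0 kcal/mol barrier in free energy (low modes after Grimme, 1 M) above the minimum at the reactant end of the path at ωB97M-V/def2-TZVP//B3LYP-D3(BJ)/def2-SVP in the gas phase. The blind forecast of 22.0 kcal/mol for the barrier in free energy (low modes after Grimme, 1 M) above the minimum at the reactant end of the path at ωB97M-V/def2-TZVP//B3LYP-D3(BJ)/def2-SVP in the gas phase came out 1.0 kcal/mol too low, which counts as a hit. The step as a whole comes with a -8.7 kcal/mol reaction energy in free energy (low modes after Grimme, 1 M) between the minima at the two ends of the path at ωB97M-V/def2-TZVP//B3LYP-D3(BJ)/def2-SVP in the gas phase.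

What do the two boron bonds look like at the top of the climb? The breaking bond starts from B1-C5 at 1.59 Å at the reactant end of the path. The optimised saddle structure has B1-C5 at 1.86 Å at the transition state, and the forecast of 1.95 Å for B1-C5 came out 0.09 Å too long, which counts as a hit. On the oxygen side the same structure has B1-O6 at 1.60 Å, and the forecast of 1.85 Å for B1-O6 came out 0.25 Å too long. Next comes B1-O6 at 1.38 Å at the product end of the path. In the motion across the saddle point, B1-O6 makes up 31% of the stretching of the two forming and breaking bonds in the imaginary mode, and B1-C5 makes up 69% of the stretching of the two forming and breaking bonds in the imaginary mode.

Where does the electron density stand on the way across, and how far have the bonds come? The bond orders are of Wiberg's kind, in the IAO basis and the charges are IAO charges, at B3LYP-D3(BJ)/def2-SVP. Boron holds 0.50 e on B1 at the reactant end of the path and 0.55 e on B1 at the transition state. The methylene carbon holds -0.46 e on C5 at the reactant end of the path and -0.47 e on C5 at the transition state. The oxygen holds -0.42 e on O6 at the reactant end of the path and -0.39 e on O6 at the transition state. Around boron the saddle structure has B1-O6 with a bond order of 0.62 and B1-C5 with a bond order of 0.54. In the carbon-oxygen framework it has C5-C4 with a bond order of 1.28 and C4-O6 with a bond order of 1.33. Measured against the two ends of the path, B1-O6 has covered 60% of the way to its product bond order, and B1-C5 has covered 43% of the way to its product bond order. At the transition state, B1-C5 is less advanced than B1-O6. The two forming and breaking bonds have made 51% of their change in bond order on average at the transition state. The blind forecast that the transition state would be central holds: this is a central transition state.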